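Two bonds have to be made in `CCC(C)=[C:9]=[O:4].CO[C:5](C)=[C:3]=O>>CC/C(C)=[C:9]1\[O:4][C:3](=O)[C@@:5]1(C)OC`: C5-C9 and C3-O4. In the same step, C5-C3 drops to a single bond and C9-O4 drops to a single bond. The atoms C9, O4, C3 and C5 then make up the four-membered ring of the drawn product. C3 keeps its exocyclic oxygen as a carbonyl group, C5 carries the methyl and methoxy groups, and C9 keeps a double bond to the carbon that bears the ethyl and methyl groups. The step drawn here, read from left to right, is a [2+2] cycloaddition of two ketenes to a 4-alkylidene beta-lactone (the diketene type).

The saddle point of this step and the minima on both sides were optimised at B3LYP-D3(BJ)/def2-SVP in gas phase. Every other level named here is a single point on those geometries. How high is the barrier at the level of the optimisation, and what barrier does each other level give for the same saddle point? Which reaction energy goes with each level? What follows is electronic energy at B3LYP-D3(BJ)/def2-SVP in the gas phase wherever nothing else is named, with each barrier counted from the separated molecules.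

The starting figure for the step is a barrier of 13.0 kcal/mol in electronic energy above the separated molecules at B3LYP-D3(BJ)/def2-SVP in the gas phase. Five further levels follow as single points. The first single point returns a barrier of 21.2 kcal/mol in electronic energy above the separated molecules at B3LYP/def2-SVP//B3LYP-D3(BJ)/def2-SVP in the gas phase. With the second, the step carries a barrier of 11.4 kcal/mol in electronic energy above the separated molecules at B3LYP-D3(BJ)/6-31G(d)//B3LYP-D3(BJ)/def2-SVP in the gas phase. What does the third give for the same structures? The answer is a barrier of 14.2 kcal/mol in electronic energy above the separated molecules at M06-2X/6-31G(d)//B3LYP-D3(BJ)/def2-SVP in the gas phase. Two single points remain. For the saddle point the fourth yields a barrier of 18.1 kcal/mol in electronic energy above the separated molecules at ωB97X-D/6-311+G(d,p)//B3LYP-D3(BJ)/def2-SVP in the gas phase. The last single point brings a barrier of 19.0 kcal/mol in electronic energy above the separated molecules at ωB97X-D/def2-TZVP//B3LYP-D3(BJ)/def2-SVP in the gas phase.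

Now the reaction energies, taken in the same order of levels. The starting figure on this side is a reaction energy in electronic energy between the separate, relaxed molecules of the two sides at B3LYP-D3(BJ)/def2-SVP in the gas phase that comes to -43.2 kcal/mol. The single points then bring a reaction energy in electronic energy between the separate, relaxed molecules of the two sides at B3LYP/def2-SVP//B3LYP-D3(BJ)/def2-SVP in the gas phase that comes to -36.7 kcal/mol and a reaction energy in electronic energy between the separate, relaxed molecules of the two sides at B3LYP-D3(BJ)/6-31G(d)//B3LYP-D3(BJ)/def2-SVP in the gas phase that comes to -44.4 kcal/mol. Next stand a reaction energy in electronic energy between the separate, relaxed molecules of the two sides at M06-2X/6-31G(d)//B3LYP-D3(BJ)/def2-SVP in the gas phase that comes to -48.8 kcal/mol and a reaction energy in electronic energy between the separate, relaxed molecules of the two sides at ωB97X-D/6-311+G(d,p)//B3LYP-D3(BJ)/def2-SVP in the gas phase that comes to -43.6 kcal/mol. The series closes with a reaction energy in electronic energy between the separate, relaxed molecules of the two sides at ωB97X-D/def2-TZVP//B3LYP-D3(BJ)/def2-SVP in the gas phase that comes to -42.9 kcal/mol.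

What separates each barrier from the starting figure? The dispersion term comes up for the first single point. At B3LYP-D3(BJ)/def2-SVP, in electronic energy, the D3(BJ) dispersion term lowers the barrier, counted from the separated molecules, by 8.1 kcal/mol. The remaining shifts run through the levels in the same order. Going from B3LYP-D3(BJ)/def2-SVP to B3LYP-D3(BJ)/6-31G(d)//B3LYP-D3(BJ)/def2-SVP, in electronic energy in the gas phase, lowers the barrier, counted from the separated molecules, by 1.7 kcal/mol. Going from B3LYP-D3(BJ)/def2-SVP to M06-2X/6-31G(d)//B3LYP-D3(BJ)/def2-SVP, in electronic energy in the gas phase, raises the barrier, counted from the separated molecules, by 1.1 kcal/mol. Going from B3LYP-D3(BJ)/def2-SVP to ωB97X-D/6-311+G(d,p)//B3LYP-D3(BJ)/def2-SVP, in electronic energy in the gas phase, raises the barrier, counted from the separated molecules, by 5.1 kcal/mol. Going from B3LYP-D3(BJ)/def2-SVP to ωB97X-D/def2-TZVP//B3LYP-D3(BJ)/def2-SVP, in electronic energy in the gas phase, raises the barrier, counted from the separated molecules, by 6.0 kcal/mol.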